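I start with what is drawn. One molecule is `[N-:6]=[N+:7]=[N:4]c1ccc(C(F)(F)F)cc1`, an azide. Its inner nitrogen N4 is attached to a benzene ring, and that ring carries a trifluoromethyl group at the opposite position. N7 sits in the middle of the azide with a formal positive charge. N6 is the free end with a formal negative charge. The other molecule is `[CH2:2]=[CH:5]C(N)=O`. C2 is an unsubstituted methylene end. C5 bears the primary amide group.

Now I connect them. N4-C2 forms. N6-C5 forms. C2-C5 and N4-N7 each drop to a single bond. The product is `NC(=O)[C@@H:5]1[CH2:2][N:4](c2ccc(C(F)(F)F)cc2)[N:7]=[N:6]1`. In the transition state the reacting atoms N4, N7, N6, C5 and C2 make a ring of five, with the amide carbonyl group s-cis to the reacting C2-C5 double bond.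

How high is the climb? The forecaster reasoned that additions of an azide to a plain alkene are sluggish beside those to alkynes or strained alkenes. It reasoned that the trifluoromethyl group pulls the azide orbitals down, so the barrier should sit a little above that of an unsubstituted phenyl azide. The forecaster judged the help from the amide to be small.

How much energy comes back? The forecaster reasoned that a pi bond and a cumulated azide are traded for two sigma bonds, so the step should be clearly exothermic. It thought the release would stay below that of an alkyne addition, since it pictured no aromatic ring being made.

I fix the convention once: barriers are counted from the separated molecules; unless something else is named they are given in electronic energy, in the gas phase, at ωB97M-V/def2-TZVP//B3LYP-D3(BJ)/def2-SVP. For this saddle point I then have a barrier of 16.0 kcal/mol in electronic energy above the separated molecules at ωB97M-V/def2-TZVP//B3LYP-D3(BJ)/def2-SVP in the gas phase. On the height of the climb, the blind forecast of 19.0 kcal/mol for the barrier in electronic energy above the separated molecules at ωB97M-V/def2-TZVP//B3LYP-D3(BJ)/def2-SVP in the gas phase was 3.0 kcal/mol too high. The other side of the step shows a reaction energy in electronic energy between the separate, relaxed molecules of the two sides at ωB97M-V/def2-TZVP//B3LYP-D3(BJ)/def2-SVP in the gas phase that comes to -33.4 kcal/mol. The blind forecast of -25.0 kcal/mol for the reaction energy in electronic energy between the separate, relaxed molecules of the two sides at ωB97M-V/def2-TZVP//B3LYP-D3(BJ)/def2-SVP in the gas phase was 8.4 kcal/mol too high.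

That one saddle point carries other numbers too. I keep the geometries and change the level: with the saddle point and the minima on both sides kept as optimised at B3LYP-D3(BJ)/def2-SVP, the barrier in electronic energy above the separated molecules in the gas phase comes to 10.0 kcal/mol at B3LYP-D3(BJ)/def2-SVP, 13.7 kcal/mol at M06-2X/6-31G(d), 17.9 kcal/mol at ωB97X-D/def2-TZVP and 16.0 kcal/mol at ωB97M-V/def2-TZVP. I take the shifts one at a time. Set against B3LYP-D3(BJ)/def2-SVP, M06-2X/6-31G(d)//B3LYP-D3(BJ)/def2-SVP raises the barrier, counted from the separated molecules, by 3.7 kcal/mol, both in electronic energy in the gas phase. Next, set against B3LYP-D3(BJ)/def2-SVP, ωB97X-D/def2-TZVP//B3LYP-D3(BJ)/def2-SVP raises the barrier, counted from the separated molecules, by 7.9 kcal/mol, both in electronic energy in the gas phase.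

What surrounds the molecules is my closing question. Going from the gas phase to a conductor-like polarizable continuum model of toluene at B3LYP-D3(BJ)/def2-SVP, in electronic energy, moves the barrier, counted from the separated molecules, by 1.0 kcal/mol, which counts as about the same. Going from the gas phase to the SMD (solvation model based on density) continuum model of toluene at B3LYP-D3(BJ)/def2-SVP, in electronic energy, moves the barrier, counted from the separated molecules, by 0.4 kcal/mol, which counts as about the same. I go on: going from the gas phase to a conductor-like polarizable continuum model of acetonitrile at B3LYP-D3(BJ)/def2-SVP, in electronic energy, raises the barrier, counted from the separated molecules, by 1.8 kcal/mol. Going from the gas phase to the SMD (solvation model based on density) continuum model of acetonitrile at B3LYP-D3(BJ)/def2-SVP, in electronic energy, moves the barrier, counted from the separated molecules, by 0.3 kcal/mol, which counts as about the same.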